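What the forecaster could see was the pair of structures, the bonds that change, the level, the medium and the question asked. What it could not see was the shape of the path, or any energy, length or charge along it. The step as drawn is `Clc1cccc(-c2ccc[n:7][c:2]2[N:5]=[N+:1]=[N-:9])c1>>Clc1cccc(-c2ccc[n:7]3[n:9][n:1][n:5][c:2]23)c1`. The step drawn here, read from left to right, is an azide-tetrazole ring closure.

The azide chain stands on C2, which is bonded to the ring nitrogen N7, and a chlorophenyl group stands on the other neighbour of C2. N5 is the chain atom joined to C2, and N9 is the end atom of the chain. In the drawn product the new bond N7-N9 forms. The product carries a new five-membered ring fused to the six-membered ring.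

The forecaster pictured N7 using its lone pair to attack N9 while the azide chain bends. It reasoned that the azide would lose its linear geometry on the way. It thought N7 would be a modest nucleophile because its lone pair would lie in the plane of an electron-poor ring. The closure should therefore meet a barrier. It judged that the aryl group would push the azide chain toward N7 and make the reactive arrangement cheap. It thought the distant chlorine would reduce that nucleophilicity only slightly. It argued that the intramolecular course and the fused bicycle at the end would keep the barrier in check. The forecaster concluded with a figure for the free energy barrier from the lowest reactant conformer. It expected the azide to be already bent at the saddle point. It expected N7-N9 to lie between the open form and the product bond. It concluded that the transition state would be central.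

Turning to the calculation, barriers are counted from the minimum at the reactant end of the path; unless something else is named they are given in free energy (low modes after Grimme, 1 atm), in the gas phase, at ωB97M-V/def2-TZVP//B3LYP-D3(BJ)/def2-SVP. The path itself comes first. The path has a single stage, and its saddle point has a single imaginary frequency of 268i cm-1.

How far does a surrounding medium move the climb? Going from the gas phase to a conductor-like polarizable continuum model of toluene at B3LYP-D3(BJ)/def2-SVP, in electronic energy, moves the barrier, counted from the reactant at its lowest located minimum, by 0.4 kcal/mol, which counts as about the same. Next in the series, going from the gas phase to a conductor-like polarizable continuum model of acetonitrile at B3LYP-D3(BJ)/def2-SVP, in electronic energy, moves the barrier, counted from the reactant at its lowest located minimum, by 0.8 kcal/mol, which counts as about the same. Finally, going from the gas phase to the SMD (solvation model based on density) continuum model of acetonitrile at B3LYP-D3(BJ)/def2-SVP, in electronic energy, lowers the barrier, counted from the reactant at its lowest located minimum, by 1.5 kcal/mol.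

The climb in free energy comes next. On the geometries optimised at B3LYP-D3(BJ)/def2-SVP, the saddle point's and those of the minima on both sides, the barrier in free energy (low modes after Grimme, 1 atm) above the minimum at the reactant end of the path in the gas phase comes to 19.7 kcal/mol at B3LYP-D3(BJ)/def2-SVP, 22.2 kcal/mol at M06-2X/6-311+G(d,p), 20.0 kcal/mol at PBE0-D3(BJ)/def2-SVP, 21.5 kcal/mol at ωB97X-D/def2-TZVP and 19.8 kcal/mol at ωB97M-V/def2-TZVP. The blind forecast of 19.0 kcal/mol for the barrier in free energy (low modes after Grimme, 1 atm) above the minimum at the reactant end of the path at ωB97M-V/def2-TZVP//B3LYP-D3(BJ)/def2-SVP in the gas phase came out 0.8 kcal/mol too low, which counts as a hit. Across the step as a whole, the calculation has a -3.8 kcal/mol reaction energy in free energy (low modes after Grimme, 1 atm) between the minima at the two ends of the path at ωB97M-V/def2-TZVP//B3LYP-D3(BJ)/def2-SVP in the gas phase.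

The bond that closes the ring is the next question. The optimised structures have N7-N9 at 1.35 Å at the product end of the path and N7-N9 at 2.01 Å at the transition state. The forecast of 1.96 Å for N7-N9 came out 0.05 Å too short, which counts as a hit.

How far have the bonds come at the saddle point? By bond order is meant the Wiberg bond order in the IAO basis, by charge the IAO charge, at B3LYP-D3(BJ)/def2-SVP. The ring nitrogen has a charge of -0.31 e on N7 at the reactant end of the path and a charge of -0.19 e on N7 at the transition state. The end of the azide chain has a charge of -0.13 e on N9 at the reactant end of the path and a charge of -0.07 e on N9 at the transition state. The bonds of the closing ring show an N7-N9 bond order of 0.42, a C2-N5 bond order of 1.16 and an N1-N9 bond order of 2.11. N7-N9 has made 34% of its change in bond order. The blind forecast that the transition state would be central does not hold: the transition state is early.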